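What is the barrier of the step `C[N:6]=[CH2:8].N[CH:3]=[O:2]>>C[N:6]1[CH:3](N)[O:2][CH2:8]1` in each of two calculations on one set of geometries, where does it stand among the steps of its class, and what is to be allowed for on a next step of that class?

What changes in this step is this: a carbon-nitrogen bond forms, a carbon-oxygen bond forms, a carbon-nitrogen double bond becomes a single bond and a carbon-oxygen double bond becomes a single bond; the class of this step holds steps that start from two molecules, taken from a public data set and computed anew, that share one pattern of such changes with it. The sorting looks at the changing bonds and at which of them share an atom, at nothing beyond in the molecules; the members hold up to 9 non-hydrogen atoms.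

N6-C3 and C8-O2 have to be made, and no bond has to be broken outright: C3-O2 drops to a single bond and C8-N6 drops to a single bond. The imine `[CH2:8]=[N:6]C` brings N6 and C8: N6 bears a methyl group, and C8 is a methylene end with two hydrogens. The formamide `N[CH:3]=[O:2]` brings C3 and O2: C3 bears an amino group and one hydrogen, and O2 is bonded to C3 alone. At the saddle point the reacting atoms N6, C3, O2 and C8 form a ring of four atoms. The product `C[N:6]1[CH2:8][O:2][CH:3]1N` has a new ring of four atoms. In it C3 bears the amino group, N6 and O2 as well as its hydrogen, and C8 bears N6 and O2 as well as its two hydrogens. N6 now has three single bonds, to the methyl carbon, C3 and C8, and O2 has two, to C3 and C8.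

Geometries from B3LYP-D3(BJ)/def2-SVP; on them electronic energies in the gas phase, barriers from the separated molecules. The barrier of this step: 49.2 kcal/mol at B3LYP/def2-SVP; 45.1 kcal/mol at B3LYP-D3(BJ)/def2-SVP; the move, -4.1 kcal/mol. The class's own record, 88 steps computed alike: a median move of -4.7 kcal/mol, eight of ten from -5.9 kcal/mol to -3.9 kcal/mol: this step lies inside that span. For a next step computed alike expect the barrier at B3LYP-D3(BJ)/def2-SVP within 1.2 kcal/mol of its barrier at B3LYP/def2-SVP plus the class's median: of the steps counted, eight of ten or more bear that out. With nothing added this step's barriers at B3LYP/def2-SVP and at B3LYP-D3(BJ)/def2-SVP lie 4.1 kcal/mol apart; the sum with the median, 44.5 kcal/mol, is 0.6 kcal/mol off, within the allowance. This step is itself among the 88 steps counted.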